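Two bonds have to be made in `FC(F)(F)[C:2]#[N+:9][O-:5].C[N:7]=[C:1]=O>>C[n:7]1[o:5][n:9][c:2](C(F)(F)F)[c:1]1=O`: C2-C1 and O5-N7. The atoms C2, N9 and O5 form the chain of `[O-:5][N+:9]#[C:2]C(F)(F)F`, with the formal positive charge on N9 and the formal negative charge on O5, and C2 bears the trifluoromethyl group. In `C[N:7]=[C:1]=O`, N7 bears the methyl group and C1 carries a double bond to an oxygen atom, which stays on C1 as the carbonyl group of the ring. No drawn bond breaks outright: C2-N9, triple in the nitrile oxide, drops to a double bond, and C1-N7 drops to a single bond. The new ring in `C[n:7]1[o:5][n:9][c:2](C(F)(F)F)[c:1]1=O` has five atoms, in the sequence N7, O5, N9, C2 and C1. The step drawn here, read from left to right, is a 1,3-dipolar cycloaddition of a nitrile oxide to an isocyanate. This way round at the carbon-nitrogen double bond is one of several ways in which these two partners could add: at either double bond of the isocyanate group, and either way round at each; calculation alone does not settle which way such partners take in an experiment. Open at this stage are the height of the saddle point, its place on the path, and the order in which C2-C1 and O5-N7 change.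

For the path ahead, energies are given in electronic energy at B3LYP-D3(BJ)/def2-SVP in the gas phase and a barrier is counted from the complex of the two partners, unless something else is named. Throughout, bond orders are Wiberg bond orders in the IAO basis. Attention goes to the atom pairs C2 with C1 and O5 with N7. Once 4% of the stretch of the path in which the bonds change lies behind, the electronic energy at B3LYP-D3(BJ)/def2-SVP in the gas phase has come to 23.9 kcal/mol above the complex of the two partners; C2-C1 measures 2.25 Å (bond order 0.10), O5-N7 measures 2.49 Å (0.02). Where does the transition state lie? The transition state lies at 36% of the stretch of the path in which the bonds change. How high is that saddle point? The calculation finds a barrier of 38.7 kcal/mol above the complex of the two partners, in electronic energy at B3LYP-D3(BJ)/def2-SVP in the gas phase. Beside it stands a barrier of 43.7 kcal/mol above the complex of the two partners, in electronic energy at ωB97M-V/def2-TZVP//B3LYP-D3(BJ)/def2-SVP in the gas phase. How far have the bond changes come at the saddle point? Judged by how far the bond changes have come at the transition state, 37% on average (under 40% early, over 60% late), the transition state is early; the per cent of the stretch says where it lies on the way, which is another measure. Which of the two new bonds has come further there? C2-C1 is further along than O5-N7 at the transition state. Do the two new bonds change together or one after the other? Along the path O5-N7 lags behind C2-C1. In figures, C2-C1 is half changed at 36% of the stretch of the path in which the bonds change, and O5-N7 is half changed at 55% of that stretch. Along the path the bonds change in one stage.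

Beyond the saddle point the atoms to look at are again C2, C1, O5 and N7. Once 77% of the stretch of the path in which the bonds change lies behind, the electronic energy at B3LYP-D3(BJ)/def2-SVP in the gas phase has come to 17.0 kcal/mol above the complex of the two partners; C2-C1 measures 1.51 Å (bond order 0.96), O5-N7 measures 1.85 Å (0.70). The path goes on beyond the point at 77% of that stretch: the energy there is still 23.6 kcal/mol above the minimum at the product end of the path. The step has a reaction energy that comes to -6.6 kcal/mol between the minima at the two ends of the path, in electronic energy at B3LYP-D3(BJ)/def2-SVP in the gas phase.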